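I look at what is drawn: `C[c:1]1[n:8][cH:3][cH:9][n:2][n:10]1.C1CC([CH:6]=[CH2:11])C1>>C[C@:1]12[N:8]=[CH:3][C@H:9]([N:2]=[N:10]1)[CH2:11][C@@H:6]2C1CCC1`. A methyl group sits on C1, and C1 stands between N8 and N10. C9 carries a hydrogen and stands between C3 and N2. The ring has six atoms, three of them nitrogen. On the alkene, C6 bears the cyclobutyl ring and C11 is a bare methylene end. Two bonds form: C1-C6 and C9-C11. In the product, N10-N2 and N8-C3 are drawn as double bonds, and C6-C11 has dropped from a double to a single bond.

As drawn, from left to right, this step is a Diels-Alder reaction of an azine with an alkene.

What would one foresee from this? The forecaster reasoned that the three ring nitrogens would make this ring a good partner. The forecaster judged the alkene a modest match for it. The forecaster reasoned that an alkene with no donor heteroatom would make the climb hard. It reasoned that losing the intact ring would be costly. The forecaster thought the bridged product would cost something too. The forecaster expected the two new sigma bonds to win back only part of that, which was a slip in its reasoning: it concluded that the reaction would be mildly downhill, and for that they must win back more than the whole cost.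

Now I need a number. Energies are given in electronic energy at ωB97M-V/def2-TZVP//B3LYP-D3(BJ)/def2-SVP in the gas phase, unless something else is named, and a barrier is counted from the separated molecules. For the saddle point, the calculation gives a barrier of 21.0 kcal/mol in electronic energy above the separated molecules at ωB97M-V/def2-TZVP//B3LYP-D3(BJ)/def2-SVP in the gas phase. On that climb, the blind forecast of 27.0 kcal/mol for the barrier in electronic energy above the separated molecules at ωB97M-V/def2-TZVP//B3LYP-D3(BJ)/def2-SVP in the gas phase was 6.0 kcal/mol too high.

I commit to that value and go from one kind of energy to the next. The first stop is a barrier of 22.8 kcal/mol in electronic energy with zero-point energy above the separated molecules at ωB97M-V/def2-TZVP//B3LYP-D3(BJ)/def2-SVP in the gas phase. The second stop is a barrier of 21.8 kcal/mol in enthalpy above the separated molecules at ωB97M-V/def2-TZVP//B3LYP-D3(BJ)/def2-SVP in the gas phase. I also note that going from electronic energy to enthalpy at B3LYP-D3(BJ)/def2-SVP in the gas phase moves the barrier, counted from the separated molecules, by 0.9 kcal/mol, which counts as about the same.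

The free energy of activation is what the saddle point costs in free energy over the starting state. I take that quantity now and find a barrier of 36.9 kcal/mol in free energy (harmonic, 1 atm) above the separated molecules at ωB97M-V/def2-TZVP//B3LYP-D3(BJ)/def2-SVP in the gas phase. Then comes a barrier of 37.1 kcal/mol in free energy (low modes after Grimme, 1 atm) above the separated molecules at ωB97M-V/def2-TZVP//B3LYP-D3(BJ)/def2-SVP in the gas phase. I write down two values beside these: a barrier of 35.0 kcal/mol in free energy (harmonic, 1 M) above the separated molecules at ωB97M-V/def2-TZVP//B3LYP-D3(BJ)/def2-SVP in the gas phase and a barrier of 35.2 kcal/mol in free energy (low modes after Grimme, 1 M) above the separated molecules at ωB97M-V/def2-TZVP//B3LYP-D3(BJ)/def2-SVP in the gas phase.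

Next I freeze the geometries and change only the method. Keeping the structures of the saddle point and of the minima on both sides as B3LYP-D3(BJ)/def2-SVP gave them, the barrier in electronic energy above the separated molecules in the gas phase is 17.2 kcal/mol at B3LYP-D3(BJ)/def2-SVP, 27.8 kcal/mol at B3LYP/6-31G(d), 20.5 kcal/mol at M06-2X/def2-TZVP, 13.8 kcal/mol at PBE0-D3(BJ)/def2-SVP and 21.0 kcal/mol at ωB97M-V/def2-TZVP. I take the shifts one at a time. Set against B3LYP-D3(BJ)/def2-SVP, B3LYP/6-31G(d)//B3LYP-D3(BJ)/def2-SVP raises the barrier, counted from the separated molecules, by 10.6 kcal/mol, both in electronic energy in the gas phase. Then, set against B3LYP-D3(BJ)/def2-SVP, M06-2X/def2-TZVP//B3LYP-D3(BJ)/def2-SVP raises the barrier, counted from the separated molecules, by 3.3 kcal/mol, both in electronic energy in the gas phase. Finally, set against B3LYP-D3(BJ)/def2-SVP, PBE0-D3(BJ)/def2-SVP//B3LYP-D3(BJ)/def2-SVP lowers the barrier, counted from the separated molecules, by 3.4 kcal/mol, both in electronic energy in the gas phase.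

Where does the step lead? I read off a -13.8 kcal/mol reaction energy in electronic energy between the minima at the two ends of the path at ωB97M-V/def2-TZVP//B3LYP-D3(BJ)/def2-SVP in the gas phase. Beside it I put a -8.0 kcal/mol reaction energy in electronic energy between the minima at the two ends of the path at B3LYP-D3(BJ)/def2-SVP in the gas phase. The remaining entry is a -18.6 kcal/mol reaction energy in electronic energy between the separate, relaxed molecules of the two sides at ωB97M-V/def2-TZVP//B3LYP-D3(BJ)/def2-SVP in the gas phase. The blind forecast of -12.0 kcal/mol for the reaction energy in electronic energy between the separate, relaxed molecules of the two sides at ωB97M-V/def2-TZVP//B3LYP-D3(BJ)/def2-SVP in the gas phase was 6.6 kcal/mol too high.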